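Seeing `CC(C)/[CH:2]=[N+:3](/C)[CH2-:9].CC[C:8]#[CH:4]>>CC[C:8]1=[CH:4][C@H:2](C(C)C)[N:3](C)[CH2:9]1`, the forecaster thought at once of a strong dipole with a high-lying filled orbital. The step drawn here, read from left to right, is a 1,3-dipolar cycloaddition of an azomethine ylide to an alkyne. Partner A is `[CH2-:9]/[N+:3](C)=[CH:2]\C(C)C`, which bears C2, N3 and C9, and partner B is `[CH:4]#[C:8]CC`, which bears C4 and C8.

Let us read the drawing slowly before we go on. In partner A, C2 carries the isopropyl group and a double bond to N3. N3 bears a formal positive charge and a methyl group, and it is joined to C9, a methylene end with a formal negative charge. In partner B, C4 is the terminal carbon of the triple bond, and C8 carries the ethyl group. Bonds C2-C4 and C9-C8 form, a five-membered ring closes, and C2-N3 drops to a single bond. The triple bond between C4 and C8 ends as the double bond of the ring.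

We go back now to the forecaster's reasoning. It pictured a simple alkyl alkyne as an unactivated but open partner. The forecaster expected the main cost of the barrier to be the entropy lost when two molecules become one. The forecaster thought the two forming bonds should differ in their advance. It reasoned that C9 should be the stronger nucleophile, with the carbanionic character gathered on it. The isopropyl group on C2 should hold back the C2-C4 contact, so the C9-C8 contact should be the shorter one. Both contacts should still be long. The forecaster expected a strongly exothermic ring closure. It concluded that the transition state should be early.

Now to the calculation, and to the height of the climb. What follows is free energy (harmonic, 1 M) at ωB97M-V/def2-TZVP on geometries from B3LYP-D3(BJ)/def2-SVP in the gas phase, with each barrier counted from the separated molecules, wherever nothing else is named. For this pair the calculation arrives at a barrier of 13.4 kcal/mol at ωB97M-V/def2-TZVP//B3LYP-D3(BJ)/def2-SVP in the gas phase, in free energy (harmonic, 1 M), above the separated molecules. The blind forecast of 21.0 kcal/mol for the barrier in free energy (harmonic, 1 M) above the separated molecules at ωB97M-V/def2-TZVP//B3LYP-D3(BJ)/def2-SVP in the gas phase turned out 7.6 kcal/mol too high.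

Next we ask what it takes to bring the partners into their saddle-point shapes. Partner A comes with an electronic distortion energy of partner A of 5.8 kcal/mol at B3LYP-D3(BJ)/def2-SVP in the gas phase, and partner B with an electronic distortion energy of partner B of 6.6 kcal/mol at B3LYP-D3(BJ)/def2-SVP in the gas phase. Between them stands an electronic interaction energy of -13.4 kcal/mol between the two distorted partners at the transition state at B3LYP-D3(BJ)/def2-SVP in the gas phase.

Now the distances across which the new bonds reach. In the optimised structure we find a C2-C4 distance of 2.51 Å at the transition state. The forecast of 2.38 Å for C2-C4 turned out 0.13 Å too short, which counts as a hit. The other contact has a C9-C8 distance of 2.50 Å. The forecast of 2.22 Å for C9-C8 turned out 0.28 Å too short. For scale, the finished ring has a C2-C4 distance of 1.51 Å at the product end of the path and a C9-C8 distance of 1.51 Å.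

How far has the electron density moved by this point? The charges are IAO charges and the bond orders are of Wiberg's kind, in the IAO basis, at B3LYP-D3(BJ)/def2-SVP. Partner A has given up 0.13 e of charge at the transition state, and partner B has taken up 0.13 e of charge at the transition state. The forming bonds stand at a bond order of 0.21 for C2-C4 at the transition state and a bond order of 0.21 for C9-C8. Of the bonds already present, the saddle point has a bond order of 1.34 for C2-N3, a bond order of 2.64 for C4-C8 and a bond order of 1.32 for C9-N3. The path has a single stage, and at the transition state, C9-C8 and C2-C4 are about equally far along. We read a synchronicity of 0.99 at the transition state, and the two forming bonds have made 19% of their change in bond order on average at the transition state. The blind forecast that the transition state would be early holds: this is an early transition state.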